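What has to be made and broken to get from one side of `C[C:5](=[CH:7][CH-:9][N+:6](C1CC1)=[CH2:2])[CH3:8]>>C[C:5](/[CH:7]=[CH:9]\[N:6](C1CC1)[CH3:2])=[CH2:8]` to the other?

Start with two bonds: H8-C2 forms, and H8-C8 breaks. The step drawn here, read from left to right, is a [1,6] shift of hydrogen from a methyl group, cis to the dipole on the far carbon of the vinyl group, to the methylene end of a vinyl azomethine ylide, giving an N-methyl-1-aminodiene. On the left stands the ylide, a single molecule that carries two formal charges, plus on N6 and minus on C9. C2 is the methylene end, with two hydrogens of its own, and a double bond ties it to N6. N6 also bears a cyclopropyl ring, a ring of three carbons. C8 is a methyl carbon, H8 being one of its three hydrogens. C8 hangs on C5, and C5 bears a second, unlabelled methyl group. On the right stands the aminodiene, a neutral molecule in which the formal charges on N6 and C9 are gone. With H8 bound to it, C2 is now a methyl carbon with three hydrogens, and N6-C2 drops to a single bond. C8 keeps two hydrogens, and C8-C5 rises to a double bond. C7-C9 rises to a double bond, drawn with C5 and N6 cis across it, and C5-C7 drops to a single bond.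

Everything here is at B3LYP-D3(BJ)/def2-SVP in the gas phase, the geometries and harmonic frequencies too; both reaction energies are taken between the reactant and the product, each at its lowest located minimum, the reactant side's energy being taken off the product side's; in this class one molecule becomes another; each species counts as an ideal gas at 1 atm, 298.15 K; what is called the entropy term is minus the temperature times the change of entropy: plus where entropy is lost, minus where it is gained. The electronic reaction energy of this step, -21.8 kcal/mol, becomes -20.9 kcal/mol in free energy: the correction amounts to +0.9 kcal/mol. The number of molecules stays the same, so translation and nearly all rotation carry over: the entropy term alone comes to +0.2 kcal/mol; the remaining +0.7 kcal/mol of the correction comes from zero-point energy and thermal enthalpy. Class aside, over 17,607 computed steps in which one molecule becomes another, none larger than 26 non-hydrogen atoms, the middle one of the corrections is +0.1 kcal/mol; four in five stay between -1.6 kcal/mol and +3.1 kcal/mol; for a step whose class is not counted, that gives the rule by the count of molecules: the electronic reaction energy as it stands, margin 3.0 kcal/mol. The 127 steps counted for this class have their median correction at +1.4 kcal/mol, and four in five of the corrections lie between +0.3 kcal/mol and +2.5 kcal/mol; the step told here stands inside that range. The class's rule gives a further step's reaction energy in free energy as its electronic reaction energy plus 1.4 kcal/mol, and its margin is 1.1 kcal/mol, and at least four in five of the counted corrections lie that near the median; what the margin covers is the correction's spread, not the error of a reaction energy; 1.1 kcal/mol on a median correction of 1.4 kcal/mol: more than half: what the class adds for a further step is the direction of the correction more than a number. On this step the rule by the count of molecules adds nothing: -21.8 kcal/mol against -20.9 kcal/mol computed, 0.9 kcal/mol apart, inside the count's margin of 3.0 kcal/mol. By the class's median, -21.8 kcal/mol plus 1.4 kcal/mol, the estimate for this step is -20.4 kcal/mol: a gap of 0.5 kcal/mol to the computed -20.9 kcal/mol, inside the class's margin of 1.1 kcal/mol; of the two the class's rule lands nearer.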